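In the reaction as drawn, `COC[S:4]C.N#Cc1ccc([C:7](=[O:5])[O:9][OH:3])cc1>>COC[S@:4](C)=[O:3].N#Cc1ccc([C:7]([OH:5])=[O:9])cc1`, two carbon groups sit on S4 of the sulfide, a methyl group and a methoxymethyl group, and S4 bears no oxygen. The step drawn here, read from left to right, is an oxidation of a sulfide or thiophene at sulfur by a peracid. The second molecule is built on a benzene ring with two groups para to one another, a cyano group on one ring carbon and the peracid group on the opposite ring carbon. Within the peracid group, C7 is joined to the ring, carries O5 by a double bond and carries O9 by a single bond; O9 is joined to O3, and O3 bears H3. The reacting atoms are therefore S4 on one molecule and O5, C7, O9, O3 and H3 on the other.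

Two bonds break: O3-O9, the peroxide link, and O3-H3. Two bonds form: S4-O3 and H3-O5. C7-O5 drops to a single bond, and O9-C7 rises to a double bond. In the products, S4 bears O3, drawn by a double bond, beside its two carbon groups, and the sulfoxide is drawn with a defined configuration at S4. C7 now carries a carboxylic acid group, in which O9 is the carbonyl oxygen and O5 is the hydroxyl oxygen bearing the former H3. The methyl group, the methoxymethyl group, the benzene ring and the cyano group carry over as drawn on the left.

Geometries from B3LYP-D3(BJ)/def2-SVP; on them electronic energies in the gas phase, barriers from the separated molecules. Between M06-2X/def2-TZVP and ωB97M-V/def2-TZVP this step's barrier moves by -3.3 kcal/mol: from 17.8 kcal/mol to 14.5 kcal/mol. Its class, 68 steps computed alike, has a median of -3.1 kcal/mol for that change, with eight of ten from -3.6 kcal/mol to -2.9 kcal/mol: this step lies inside that span. Add the class's median to a barrier at M06-2X/def2-TZVP: in eight of ten or more of these steps the sum lay within 0.5 kcal/mol of the barrier at ωB97M-V/def2-TZVP; on a next step of the class allow for as much. This step's own sum, 14.7 kcal/mol, misses its barrier at ωB97M-V/def2-TZVP by 0.2 kcal/mol: within the allowance; taken as it is, the barrier at M06-2X/def2-TZVP misses that at ωB97M-V/def2-TZVP by 3.3 kcal/mol; this step is itself among the 68 steps counted.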